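`C[S:5]C.N#Cc1ccc([C:4](=[O:8])[O:9][OH:7])cc1`

Two methyl groups sit on S5 in dimethyl sulfide, `C[S:5]C`, and S5 has no other neighbour. In the peroxy acid `N#Cc1ccc([C:4](=[O:8])[O:9][OH:7])cc1`, C4 carries O8 by a double bond and O9 by a single bond, O9 is joined to O7, and O7 bears H7. C4 also stands on a benzene ring, and a cyano group sits on the ring carbon opposite C4. The reacting atoms of the acid thus form an open chain running H7, O7, O9, C4, O8. On the other side of the reaction stand dimethyl sulfoxide, `C[S:5](C)=[O:7]`, and para-cyanobenzoic acid, `N#Cc1ccc([C:4]([OH:8])=[O:9])cc1`. Every one of these structures is neutral as drawn, with no formal charge on any atom. Set side by side, the structures show what has to happen. S5 keeps both methyl groups and takes on O7 as a third neighbour, so O7 has to leave O9 and has to part with H7 as well. H7 reappears on O8, the oxygen that was doubly bonded to C4 in the peroxy acid. In the product acid O8 is the hydroxyl oxygen and O9 is the doubly bonded one, so the two oxygens left on C4 have exchanged their roles. Six atoms take part in all of this, and the cyano group, the ring and the methyl carbons keep their bonds as drawn. All these changes belong to one step, with one saddle point between the complex of the two partners and the products. How high is the barrier to carrying O7 across to S5? Energies are electronic, at B3LYP-D3(BJ)/def2-SVP; the barrier is counted from the complex of the two partners; each number in a solvent rests on single points at the gas-phase geometries and is set against the gas phase; 0.5 kcal/mol or less counts as about the same. For this step the calculation gives a barrier of 10.7 kcal/mol in the gas phase. In the conductor-like model acetonitrile lowers the barrier by 3.8 kcal/mol and toluene lowers it by 2.0 kcal/mol. In SMD acetonitrile lowers the barrier by 2.5 kcal/mol and toluene lowers it by 1.3 kcal/mol. The two continuum models part most for acetonitrile: SMD gives a barrier 1.3 kcal/mol higher than the conductor-like model. By charge is meant the IAO charge. The named atoms are S5 of the sulfide and H7, O7, O9, C4 and O8 of the peroxy acid: S5-O7 and H7-O8 form, O7-H7 and O7-O9 break, O9-C4 rises to a double bond and C4-O8 drops to a single bond. The named atoms bear 0.63 e more charge, whatever its sign, at the transition state than at the reactant end of the path. Of every 100 steps computed alike whose named atoms bear over 0.10 e more charge, signs aside, at the transition state, acetonitrile in the conductor-like model lowers the barrier in 62, leaves it about the same in 21 and raises it in 17: this step is one of the 62 with the lower barrier; in SMD acetonitrile lowers this step's barrier.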